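Bonds to make and break in `N[CH:8]1[CH2:2]C[CH:5]1[O:3]O>>N[CH:8]([O:3]O)[CH:5]1C[CH2:2]1`: C5-C2 and C8-O3 form, C8-C2 and C5-O3 break. Sorted by what happens to the bonds, this step stands with steps that start from one molecule, from two public data sets, recomputed alike, in which likewise a carbon-carbon bond forms, a carbon-oxygen bond forms, a carbon-carbon bond breaks and a carbon-oxygen bond breaks. The sorting looks at the changing bonds and at which of them share an atom, at nothing beyond in the molecule; the members hold up to 10 non-hydrogen atoms.

The reactant is a cyclobutane with four ring carbons: C8, C2, C5 and one methylene carbon that carries no label. C8 bears an amino group and one hydrogen, and it is bonded to C2 and C5 in the ring. C5 bears one hydrogen and a hydroperoxy group, attached through O3. The amino and hydroperoxy groups therefore stand on adjacent ring carbons. C2 is a methylene carbon between C8 and the unlabelled carbon, and that unlabelled carbon links back to C5, so C2 starts one ring atom away from C5. Read atom by atom, C2 swaps its partner C8 for C5, while O3 swaps C5 for C8. At the saddle point the reacting atoms C5, C2, C8 and O3 form a ring of four atoms. New in the product is a cyclopropane ring made of C5, C2 and the unlabelled carbon. C8 now stands outside that ring and bears the amino group and the hydroperoxy group on the same carbon.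

Both barriers are electronic energies in the gas phase, counted from the minimum at the reactant end of the path, on geometries from B3LYP-D3(BJ)/def2-SVP. At B3LYP/def2-SVP this step's barrier is 65.6 kcal/mol, at B3LYP-D3(BJ)/def2-SVP 65.5 kcal/mol: a move by -0.1 kcal/mol. Its class, 95 steps computed alike, has a median of -0.6 kcal/mol for that change, with eight of ten from -1.2 kcal/mol to 0.0 kcal/mol: this step lies inside that span. The barrier at B3LYP-D3(BJ)/def2-SVP of a next step computed alike is estimated by its barrier at B3LYP/def2-SVP with the class's median added, give or take 0.6 kcal/mol: in the class itself that held for eight of ten or more of the steps. This step's own barriers, 65.6 kcal/mol at B3LYP/def2-SVP and 65.5 kcal/mol at B3LYP-D3(BJ)/def2-SVP, differ by 0.1 kcal/mol; once the median is added the distance is 0.5 kcal/mol (the sum: 65.0 kcal/mol): within the allowance; on this step the median added makes the miss larger, not smaller. This step is itself among the 95 steps counted.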